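Look at `N[C:7](C/[CH:5]=[CH:2]\N)=[CH2:1]` with me and read off what sits where. C7 carries an amino group and is doubly bonded to C1, a terminal methylene carbon. One methylene group joins C7 to C5. C5 is doubly bonded to C2, and C2 carries the second amino group. The product is `N[C:7]12C[CH:5]1[CH:2](N)[CH2:1]2`. What has to happen? C7-C5 forms and C2-C1 forms. C7-C1 drops to a single bond, and C2-C5 drops to a single bond. In the product a three-membered ring and a four-membered ring share one edge. The four labelled carbons make up the four-membered one.

What would you say from the drawing alone? A forecaster who saw no numbers expected the two alkenes to join very unevenly, with one new bond made well before the other. The forecaster reasoned that closing C7-C5 at the start would leave an odd electron on the bare primary carbon C1. It reasoned that closing C2-C1 at the start would instead make a more comfortable ring, and that the odd electrons would then rest on the amino-bearing C7 and on the secondary C5. C2-C1 was therefore expected to go ahead of C7-C5. The forecaster pictured two stages through one transition state, and the second closure was expected to run down in energy. It judged that a transition state with one bond made and the other still open would lie midway, and it called it central. For the barrier, the forecaster thought that two pi bonds would be given up without compensation, that the amino group on C7 and the short tether would offset part of the cost, and that the result would still be high.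

Now walk the path. Two conventions come before anything else. On energies, what follows is electronic energy at B3LYP-D3(BJ)/def2-SVP in the gas phase wherever nothing else is named, with each barrier counted from the minimum at the reactant end of the path. On bonding, bond orders are Wiberg bond orders in the IAO basis.

Where do the four carbons stand at the start of the stretch? In the calculation, 3% into the stretch of the path in which the bonds change, the electronic energy at B3LYP-D3(BJ)/def2-SVP in the gas phase stands at 39.0 kcal/mol above the minimum at the reactant end of the path; C7-C5 is 2.33 Å long (bond order 0.04), C2-C1 is 2.38 Å long (0.09).

Which of the two contacts moves on from there? On the sequence: the blind forecast that C2-C1 would change before C7-C5 along the path holds: along the path C2-C1 changes before C7-C5.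

How high is the top? The path's own summit is a barrier in electronic energy above the minimum at the reactant end of the path at B3LYP-D3(BJ)/def2-SVP in the gas phase that comes to 63.3 kcal/mol. A single-point energy on the same geometries yields a barrier in electronic energy above the minimum at the reactant end of the path at ωB97M-V/def2-TZVP//B3LYP-D3(BJ)/def2-SVP in the gas phase that comes to 66.1 kcal/mol. Set against the summit, the blind forecast of 38.0 kcal/mol for the barrier in electronic energy above the minimum at the reactant end of the path at B3LYP-D3(BJ)/def2-SVP in the gas phase was 25.3 kcal/mol too low.

And where along the way does that summit sit? The blind forecast that the transition state would be central holds: judged by how far the bond changes have come, the transition state is central.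

Beyond the top, keep your eye on the three-membered ring that is still to close. There, 76% into the stretch of the path in which the bonds change, the electronic energy at B3LYP-D3(BJ)/def2-SVP in the gas phase stands at 46.9 kcal/mol above the minimum at the reactant end of the path; C7-C5 is 1.94 Å long (bond order 0.62), C2-C1 is 1.55 Å long (0.96).

Does the path pause anywhere on the way? As to its shape, the blind forecast that the path would run in two stages does not hold: the path has a single stage.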